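`COc1ccc(-c2ccc(-[c:8]3[n:7][s:9][c:3](=O)[o:6]3)o2)cc1`

Bonds to break, read off the drawn step: C8-O6 and S9-C3, in `COc1ccc(-c2ccc(-[c:8]3[n:7][s:9][c:3](=O)[o:6]3)o2)cc1>>COc1ccc(-c2ccc([C:8]#[N+:7][S-:9])o2)cc1.O=[C:3]=[O:6]`.

The step drawn here, read from left to right, is a loss of carbon dioxide from a 1,3,4-oxathiazol-2-one to a nitrile sulfide.

Note to self: the left side is one molecule, `COc1ccc(-c2ccc(-[c:8]3[n:7][s:9][c:3](=O)[o:6]3)o2)cc1`, and the right side is two, `COc1ccc(-c2ccc([C:8]#[N+:7][S-:9])o2)cc1` and `O=[C:3]=[O:6]`. The left-hand molecule holds a five-membered ring with two carbons, one nitrogen, one sulfur and one oxygen in it. Round the ring the atoms are C8, N7, S9, C3, O6, and O6 is bonded back to C8. C3 carries a carbonyl oxygen outside the ring. C8 carries a furan ring, attached through a furan carbon next to the furan oxygen. The furan carbon on the other side of that oxygen carries a benzene ring, and the benzene ring has a methoxy group para to the furan.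

Cutting C8-O6 and S9-C3 opens the ring in two places. One part is C3 with O6 and the carbonyl oxygen, which is carbon dioxide. C3-O6 rises to a double bond. The other part is the nitrile sulfide, an open chain of C8, N7 and S9 attached to the furan at C8. C8-N7 is drawn as a triple bond there. N7 carries a formal plus charge and S9 a formal minus charge. S9 is the chain end, with N7 as its one neighbour. The drawing has no new bond between atoms that were apart on the left.

The geometries come from B3LYP-D3(BJ)/def2-SVP and stay the same at both levels; each reaction energy is taken between the separate, relaxed molecules of the two sides; the comparison is of electronic energies in the gas phase. This step's reaction energy reads 13.2 kcal/mol at B3LYP-D3(BJ)/def2-SVP and 21.7 kcal/mol at ωB97M-V/def2-TZVP: the reaction energy shifts by +8.5 kcal/mol. Among the 261 steps counted for this class, the same change of level shifts the reaction energy by +7.5 kcal/mol in the median, by +6.1 kcal/mol to +9.0 kcal/mol in eight of ten; among those counted, this step lies inside that span. Given a further step of the class, the estimate of the reaction energy at ωB97M-V/def2-TZVP is the value at B3LYP-D3(BJ)/def2-SVP plus 7.5 kcal/mol, allowing 1.5 kcal/mol, that span's farthest reach from its median; it is the shift's spread that the margin measures: how near either level comes to the true value is another matter. On this step: 13.2 kcal/mol plus 7.5 kcal/mol gives 20.7 kcal/mol; the calculation at ωB97M-V/def2-TZVP has 21.7 kcal/mol, 1.0 kcal/mol away, inside the margin.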